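Start with what hangs on the reacting atoms in `CC(=O)[C:6](/[CH:5]=[N:1]/C)=[N+:7]=[N-:4]>>CC(=O)[c:6]1[cH:5][n:1](C)[n:4][n:7]1`. On the left-hand side, C6 has three neighbours: the carbonyl carbon of an acetyl group, C5 and N7. N7 is the inner nitrogen of the diazo group and is drawn with a formal positive charge. N4 is the end nitrogen of that group and is drawn with a formal negative charge. C5 carries one hydrogen and is double-bonded to N1, and N1 carries a methyl group. The starting material `C/[N:1]=[CH:5]/[C:6](=[N+:7]=[N-:4])C(C)=O` is therefore an open chain with an acetyl group and a diazo group on one carbon and an imine right beside them. The product `CC(=O)[c:6]1[cH:5][n:1](C)[n:4][n:7]1` keeps every one of these atoms, with the methyl group on N1, the acetyl group on C6 and the hydrogen on C5.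

The step drawn here, read from left to right, is a ring closure of an alpha-diazoimine to a 1,2,3-triazole.

Walk along the reacting chain of the starting material: N4, N7, C6, C5, N1. These five atoms stand in a line, with N4 at one end and N1 at the other. N1-N4 forms, and this is the one new bond of the step. It joins the two ends of the line. The product's ring has five members, two carbons and three nitrogens. Going round it, the order is N1, N4, N7, C6, C5 and back to N1. No bond is drawn as broken, and no atom enters or leaves, so the two sides of the reaction are isomers.

The bonds inside the chain change as well. N1-C5 and C6-N7 drop to single bonds, and C5-C6 gains double-bond character. N1 now has three neighbours: its methyl group, C5 and N4. N4 has two neighbours, N7 and N1, where it had one. The formal charges drawn on N7 and N4 are gone in the product. C5 now stands between the nitrogen that bears the methyl group and the carbon that bears the acetyl group, and it carries the ring's one hydrogen. The methyl group sits directly on a reacting atom, N1, and the acetyl group sits directly on another, C6.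

Counted from the minimum at the reactant end of the path, the energies are electronic, at B3LYP-D3(BJ)/def2-SVP in the gas phase; how far a bond has come is measured by the share made of its change in Wiberg bond order from end to end of the path. 6.5 kcal/mol is the barrier, -19.4 kcal/mol the reaction energy. At the saddle point N1-N4 measures 2.30 Å (bond order 0.29). At the saddle point the forming bond has come 21% of its way; its class, 54 steps computed alike, has a median of 20%, with eight of ten from 16% to 23%: this step lies inside that span. Halved at the median of their reaction energies, -22.4 kcal/mol, these steps show a median of 19% at the saddle points of the more downhill half and of 21% in the other half: in this class the bonds have come less far at the saddle points of the more downhill steps; this step is of the less downhill half. Over 87 classes computed alike the classes' saddle points lie at a median of 27% in the most downhill third of the classes, by their median reaction energies (-107.9 kcal/mol to -31.5 kcal/mol), of 39% in the middle third and of 51% in the third at the uphill end (-9.5 kcal/mol to +39.7 kcal/mol); this step's class, at -22.4 kcal/mol, stands in the middle third; for related steps textbooks know this direction, the more downhill the earlier the saddle point, as the Hammond postulate. On a next step of this step's class allow for 4 points to either side of the class's median: eight of ten or more of its steps lie within that; less far the more downhill that next step is.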